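The bonds I have to make in `Clc1ccc([CH:5]=[N+:2]=[N-:7])cc1.C1CC1[C:1]#[CH:3]>>Clc1ccc([C@@H:5]2[N:2]=[N:7][CH:3]=[C:1]2C2CC2)cc1` are C5-C1 and N7-C3. I have none to break outright. C5-N2 drops to a single bond. C1-C3 drops to a double bond. N7-N2 is drawn double on both sides.

Now I place the atoms, one molecule at a time. C5 carries one hydrogen and the chlorophenyl ring. The chlorine stands on that ring, opposite the carbon that holds C5. N2 is the middle nitrogen, with the formal plus charge. N7 is the terminal nitrogen, with the formal minus charge. So C5, N2 and N7 make a chain of three atoms, and C5 and N7 are its two ends.

In the other molecule, C3 is the terminal alkyne carbon and bears one hydrogen. C1 is the inner alkyne carbon and bears the cyclopropyl ring. C1 and C3 are the two ends of the triple bond.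

Each end gets one new neighbour: C5 pairs with C1, and N7 pairs with C3. That closes a five-membered ring of C5, N2, N7, C3 and C1. In the drawn product, C5 holds N2, C1, its hydrogen and the chlorophenyl ring. C3 keeps its hydrogen, C1 keeps the cyclopropyl ring, and N2 and N7 stay bonded to each other. I am settled on that map.

The step drawn here, read from left to right, is a 1,3-dipolar cycloaddition of a diazo compound to an alkyne.

I need two conventions now, and I will hold to them. Energies are given in electronic energy at B3LYP-D3(BJ)/def2-SVP in the gas phase and a barrier is counted from the complex of the two partners, unless something else is named. By bond order is meant the Wiberg bond order in the IAO basis, by charge the IAO charge.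

I start the walk with my eye on C5 and C1, and on N7 and C3: at 3% of the stretch of the path in which the bonds change, the electronic energy at B3LYP-D3(BJ)/def2-SVP in the gas phase is 12.6 kcal/mol above the complex of the two partners, with C5-C1 at 2.61 Å (bond order 0.06), N7-C3 at 2.52 Å (0.07).

Where does the transition state lie? The transition state comes at 33% of the stretch of the path in which the bonds change.

How high does it stand? I get a barrier that comes to 20.3 kcal/mol above the complex of the two partners, in electronic energy at B3LYP-D3(BJ)/def2-SVP in the gas phase from the calculation. Beside it stands a barrier that comes to 22.7 kcal/mol above the complex of the two partners, in electronic energy at ωB97M-V/def2-TZVP//B3LYP-D3(BJ)/def2-SVP in the gas phase.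

How far have the two forming bonds come there? The two forming bonds have made 28% of their change in bond order at the transition state, on average: by that measure (under 40% early, over 60% late) it is early; where it lies on the way, in per cent of the stretch, is another measure.

I note the shape of the profile and move on. The path runs in one stage.

My eye goes to C5-C1 and N7-C3 again: at 96% of the stretch of the path in which the bonds change, the electronic energy at B3LYP-D3(BJ)/def2-SVP in the gas phase is 30.7 kcal/mol below the complex of the two partners, with C5-C1 at 1.59 Å (bond order 0.94), N7-C3 at 1.56 Å (1.01). From the point at 96% of that stretch the energy has 11.8 kcal/mol yet to fall to the minimum at the product end of the path. The calculation gives a -42.5 kcal/mol reaction energy between the minima at the two ends of the path, in electronic energy at B3LYP-D3(BJ)/def2-SVP in the gas phase.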